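I start with what the forecaster had in hand. It could see the structures, the level, the medium and what was asked. It was also handed the bonds that change. It saw no number of the calculation.

I read the reactant myself: `O=[C:5]1[CH2:7][CH:1](OC(F)(F)F)[CH2:2]1`. It is a four-membered ring. C5 is the carbonyl carbon, joined to C7 and C2. Each of C7 and C2 carries two hydrogens. C1 sits between C7 and C2, carries one hydrogen and bears the trifluoromethoxy group. I commit to that reading.

The products are `[CH2:7]=[C:5]=O` and `[CH2:2]=[CH:1]OC(F)(F)F`. Two ring bonds break: C7-C1 and C2-C5. C7-C5 rises to a double bond. C1-C2 rises to a double bond. C5 and C7 leave as one fragment. C1 and C2 leave as the other, with the trifluoromethoxy group still on C1.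

As drawn, from left to right, this step is a [2+2] cycloreversion of a cyclobutanone to a ketene and an alkene.

How far has each ring bond gone at the saddle point, and how high is the climb? Those are my two questions. I take the forecaster's answer before any number.

The forecaster reasoned that the oxygen on C1 could stabilise positive character as C7-C1 lengthened. It reasoned that the carbonyl oxygen could take up negative character through C5 on the other side. It concluded that C7-C1 should be the bond closest to cleavage at the transition state. C2-C5 should lag behind it and should stay close to the bonding range. Averaged over both bonds, the transition state should sit about midway along the path. The forecaster thought the trifluoromethyl group would pull electron density away from the oxygen. It reasoned that this would weaken the oxygen's help without removing it. The barrier should then sit only somewhat below that of the unsubstituted cyclobutanone.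

Now the calculation, and geometry before anything else. I go to C7-C1. The optimised structures have C7-C1 measuring 1.55 Å at the reactant end of the path and C7-C1 measuring 2.59 Å at the transition state. The forecast of 2.28 Å for C7-C1 is 0.31 Å shorter than the calculated value.

Then the bond from C2 to the carbonyl carbon. Here the calculation has C2-C5 measuring 1.54 Å at the reactant end of the path and C2-C5 measuring 1.73 Å at the transition state. For that bond, the forecast of 1.88 Å for C2-C5 is 0.15 Å longer than the calculated value and counts as a hit.

Next I want the motion at the saddle point. The optimised structure has a single imaginary frequency of 384i cm-1. I split that mode between the two ring bonds. Of the stretching of the two breaking bonds in the imaginary mode, C7-C1 makes up 38%, and of the stretching of the two breaking bonds in the imaginary mode, C2-C5 makes up 62%.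

Distances are done. I move on to the electrons. By bond order is meant the Wiberg bond order in the IAO basis, by charge the IAO charge, at B3LYP-D3(BJ)/def2-SVP. The two ring bonds that break carry a bond order of 0.28 for C7-C1 at the transition state and a bond order of 0.64 for C2-C5. The other two bonds on my list are C7-C5 and C1-C2, and the calculation has a bond order of 1.42 for C7-C5 and a bond order of 1.26 for C1-C2.

How far has each ring bond come? C7-C1 stands at 71% of its change in bond order, and C2-C5 stands at 33% of its change in bond order. I set the pair side by side: C7-C1 is further along than C2-C5 at the transition state. Now the timing. Along the path C7-C1 changes before C2-C5. I also ask how many stages there are. Along the path the bonds change in one stage.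

One number remains for the position of the saddle point. The two breaking bonds have made 52% of their change in bond order on average at the transition state. The blind forecast that the transition state would be central holds: the transition state is central.

That leaves the energy. Unless something else is named, an energy here is an electronic energy with zero-point energy at ωB97M-V/def2-TZVP on geometries from B3LYP-D3(BJ)/def2-SVP in the gas phase, and a barrier is counted from the minimum at the reactant end of the path. I fix the balance of the step before the climb. The step carries a 20.9 kcal/mol reaction energy in electronic energy with zero-point energy between the minima at the two ends of the path at ωB97M-V/def2-TZVP//B3LYP-D3(BJ)/def2-SVP in the gas phase.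

Does the surrounding medium move the climb? I try one solvent in its two continuum models. Going from the gas phase to a conductor-like polarizable continuum model of acetonitrile at B3LYP-D3(BJ)/def2-SVP, in electronic energy, lowers the barrier, counted from the reactant at its lowest located minimum, by 1.7 kcal/mol. Going from the gas phase to the SMD (solvation model based on density) continuum model of acetonitrile at B3LYP-D3(BJ)/def2-SVP, in electronic energy, moves the barrier, counted from the reactant at its lowest located minimum, by 0.2 kcal/mol, which counts as about the same. Then the other solvent, in the same two ways. Going from the gas phase to a conductor-like polarizable continuum model of toluene at B3LYP-D3(BJ)/def2-SVP, in electronic energy, moves the barrier, counted from the reactant at its lowest located minimum, by 0.8 kcal/mol, which counts as about the same. Going from the gas phase to the SMD (solvation model based on density) continuum model of toluene at B3LYP-D3(BJ)/def2-SVP, in electronic energy, moves the barrier, counted from the reactant at its lowest located minimum, by 0.7 kcal/mol, which counts as about the same.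

Last comes the height itself, across the methods. The barrier in electronic energy with zero-point energy above the minimum at the reactant end of the path in the gas phase, always with the saddle point and the minima on both sides as optimised at B3LYP-D3(BJ)/def2-SVP, comes to 48.4 kcal/mol at B3LYP-D3(BJ)/def2-SVP, 48.3 kcal/mol at B3LYP-D3(BJ)/6-31G(d), 53.9 kcal/mol at PBE0-D3(BJ)/def2-SVP, 54.0 kcal/mol at ωB97X-D/def2-TZVP and 54.5 kcal/mol at ωB97M-V/def2-TZVP. The blind forecast of 48.0 kcal/mol for the barrier in electronic energy with zero-point energy above the minimum at the reactant end of the path at ωB97M-V/def2-TZVP//B3LYP-D3(BJ)/def2-SVP in the gas phase lies 6.5 kcal/mol under the calculated value.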